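`[CH:7]#[N+:6][S-:8].C[C:9](C)=[CH:3]C=O>>C[C:9]1(C)[CH:7]=[N:6][S:8][C@@H:3]1C=O`

`[CH:7]#[N+:6][S-:8].COC(=O)O[CH:3]=[C:9](C)C>>COC(=O)O[C@H:3]1[S:8][N:6]=[CH:7][C:9]1(C)C`

Read from left to right, both reactions drawn here are of one class: each is a 1,3-dipolar cycloaddition of a nitrile sulfide to an alkene.

One group on C3 is the single change between the two structures: the formyl member has a formyl group there, attached through its carbon, and the methoxycarbonyloxy member has a methoxycarbonyloxy group, attached through an oxygen. C3 is itself a reacting atom, so the changed group stands on an atom that gains a bond. The nitrile sulfide is the same molecule in both members: C7 carries one hydrogen and a triple bond to N6, N6 carries the formal positive charge, and S8, bonded to N6, carries the formal negative charge. In the alkene, C9 and C3 share the double bond; C9 carries two methyl groups, and C3 carries one hydrogen beside the changed group. In both reactions two bonds form: C7-C9 joins the carbon end of the nitrile sulfide to the alkene carbon with the methyl groups, and S8-C3 joins its sulfur end to the other alkene carbon. No bond breaks as drawn. C9-C3 drops to a single bond, and C7-N6 drops to a double bond. Each product is a neutral five-membered ring of three carbons, one nitrogen and one sulfur, and the changed group remains on C3, now a stereocentre.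

Both kinds of energy rest on the geometries computed at B3LYP-D3(BJ)/def2-SVP, and the harmonic frequencies are computed there too; a barrier means, for both members, the height above the separated molecules; no lower barrier is named where the two lie within 1.0 kcal/mol; every barrier below is computed at B3LYP-D3(BJ)/def2-SVP in the gas phase; the free energies are for 298.15 K, each molecule taken as an ideal gas at 1 atm; the free energy, unlike the electronic energy, counts that two separate molecules give up free motion to reach one saddle point.

In electronic energy, the formyl member has a barrier of 4.2 kcal/mol and the methoxycarbonyloxy member one of 6.2 kcal/mol; the formyl member's is the lower by 2.0 kcal/mol.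

The barriers in free energy are 17.1 kcal/mol for the formyl member and 18.9 kcal/mol for the methoxycarbonyloxy member; the gap is 1.8 kcal/mol, and the lower barrier is the formyl member's.

The formyl member's barrier moves by +12.9 kcal/mol from electronic energy to free energy, the methoxycarbonyloxy member's by +12.7 kcal/mol; the gap between the two, counted as the methoxycarbonyloxy member's barrier less the formyl member's, changes from +2.0 kcal/mol to +1.8 kcal/mol, by 0.2 kcal/mol.

Across 522 counted pairs of 364 reactions in this class, the median size of a barrier's move is 13.0 kcal/mol, that of a gap's move 0.5 kcal/mol; 1.0 kcal/mol or less holds for eight of ten gaps; among the 284 pairs with a called gap in electronic energy the order is the same in free energy for 229, the other way round for 1 and too close to call for 54; this pair is one of those counted.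

As for a further pair of this class, the estimate of the gap in free energy is the gap in electronic energy, to within 1.0 kcal/mol in eight cases of ten; against a gap's 0.5 kcal/mol, a barrier's own median move is 13.0 kcal/mol: twice as much or more; the 1.0 kcal/mol comes from the spread of the gaps' moves and holds nothing of the error of the harmonic treatment.

With 0.2 kcal/mol, the move of this pair's gap lies within the 1.0 kcal/mol that eight of ten keep; the formyl member has the lower barrier in electronic energy and in free energy alike: the order holds.

How often such an estimate holds was counted on some computed cases of the class; for further cases it may hold less often.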